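`CCC(=O)/[CH:9]=[CH:4]\C.C1CC1[C:3](=[O:6])[O:1][OH:8]>>CCC(=O)[C@H:9]1[C@@H:4](C)[O:8]1.C1CC1[C:3]([OH:6])=[O:1]`

`CCC(=O)/[CH:9]=[CH:4]\C.C[C:3](=[O:6])[O:1][OH:8]>>CCC(=O)[C@@H:9]1[C@H:4](C)[O:8]1.C[C:3]([OH:6])=[O:1]`

The two reactions drawn here belong to one class: read from left to right, each is an epoxidation of an alkene by a peracid (the Prilezhaev reaction).

Both reactions start from one alkene, a cis enone whose double bond C4-C9 carries a methyl group on C4 and a propanoyl group on C9. Each oxidant is a peracid with the same reacting chain: C3 bears the carbonyl oxygen O6 and the peroxide oxygen O1, and O1 is joined to O8, which carries H8. The cyclopropyl member and the methyl member change the same bonds. C4-O8 and C9-O8 form, O8-O1 and O8-H8 break, and H8-O6 forms. C4-C9 drops to a single bond, O1-C3 rises to a double bond and C3-O6 drops to a single bond. The one changed group stands on C3: a cyclopropyl ring in the cyclopropyl member, a methyl group in the methyl member. C3 keeps all its neighbours and is bonded directly to O1, which loses a bond, and to O6, which gains one. The products are the epoxide, with C4, C9 and O8 in its ring, and the carboxylic acid of each peracid: cyclopropanecarboxylic acid in the cyclopropyl member, acetic acid in the methyl member.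

The zero of both barriers is the separated molecules; no structure is optimised anew for the other kind of energy: geometries and harmonic frequencies are those of B3LYP-D3(BJ)/def2-SVP; at 1.0 kcal/mol or less a gap counts as too close to call; every barrier below is computed at B3LYP-D3(BJ)/def2-SVP in the gas phase; 298.15 K and 1 atm, ideal gas, are the conditions of the free energies; from two separated molecules a barrier in free energy also counts the free motion that is lost when the two move as one at the saddle point, which the electronic energy leaves out. In electronic energy one finds a barrier of 13.1 kcal/mol for the cyclopropyl member and of 13.3 kcal/mol for the methyl member; with 0.2 kcal/mol between the two, the barriers are too close to call. The cyclopropyl member's barrier stands at 25.4 kcal/mol and the methyl member's at 23.8 kcal/mol in free energy, a gap of 1.6 kcal/mol with the methyl member as the lower. From electronic energy to free energy the cyclopropyl member's barrier moves by +12.3 kcal/mol and the methyl member's by +10.5 kcal/mol: the gap (the methyl member's barrier less the cyclopropyl member's) goes from +0.2 kcal/mol to -1.6 kcal/mol and so moves by 1.8 kcal/mol. Taking the counted pairs of the class together, 551 pairs of 404 reactions, the sizes of the moves have these medians: 10.9 kcal/mol for a barrier, 0.3 kcal/mol for a gap; for eight of ten gaps the move is 0.8 kcal/mol or less; of the 390 pairs whose gap is called in electronic energy, the order in free energy is the same in 361, the reverse in none and too close to call in 29; the count takes in this pair too. For a further pair of this class, the estimate of the gap in free energy is the gap in electronic energy, to within 0.8 kcal/mol in eight cases of ten; the barriers themselves move at least twice as far: 10.9 kcal/mol in the median against 0.3 kcal/mol; these numbers are on the change of the kind of energy alone, not on how true the harmonic treatment is. For this pair the gap's move is 1.8 kcal/mol: beyond the 0.8 kcal/mol that covers eight cases of ten; and an order that cannot be called in electronic energy is called in free energy: the lower barrier is the methyl member's.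

How often such an estimate holds was counted on some computed cases of the class; for further cases it may hold less often.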